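How high is the climb that joins these two molecules into one ring, and how much of the new bonding stands at its top?

The step as drawn, for later reference: `CN(C)C(=O)[CH:1]=[N+:2]=[N-:4].COC(=O)C[C:5]#[CH:3]>>COC(=O)C[C:5]1=[CH:3][C@@H:1](C(=O)N(C)C)[N:2]=[N:4]1`.

The step drawn here, read from left to right, is a 1,3-dipolar cycloaddition of a diazo compound to an alkyne.

Partner A is `CN(C)C(=O)[CH:1]=[N+:2]=[N-:4]`, which bears C1, N2 and N4, and partner B is `[CH:3]#[C:5]CC(=O)OC`, which bears C3 and C5.

Start with the drawing. C1 carries one hydrogen and the dimethylamide group, and it is bonded to N2, which is bonded to the terminal N4. On the other molecule, C3 is the alkyne end with its hydrogen, and C5 carries the methylene group that leads to the ester group. Two bonds form: C1-C3 and N4-C5. They close a ring of five atoms: C1, N2, N4, C5 and C3. Nothing in the drawing breaks. C1-N2 drops to a single bond, C3-C5 goes from triple to double as drawn, and N2-N4 is drawn double on both sides. The formal charges on N2 and N4 are gone on the right, and C1 ends up as a stereocentre.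

Open points: how long are the new bonds at the transition state, how much of their bond order is there, and where does that point lie between the two ends?

By bond order is meant the Wiberg bond order in the IAO basis, by charge the IAO charge, at B3LYP-D3(BJ)/def2-SVP.

The optimised saddle point has a single imaginary frequency of 497i cm-1 and shows 2.19 Å for C1-C3 and 2.29 Å for N4-C5 at the transition state. The ring closes with C1-C3 at 1.49 Å at the product end of the path and N4-C5 at 1.43 Å. The new bonds carry a C1-C3 bond order of 0.32 at the transition state and an N4-C5 bond order of 0.26. Across the whole path, the two forming bonds have made 28% of their change in bond order on average, with a synchronicity of 0.87 at the transition state. And the bonds already present in the partners? The same structure has a C1-N2 bond order of 1.27 at the transition state, a C3-C5 bond order of 2.54 and an N2-N4 bond order of 2.27. The path has a single stage, and this is an early transition state.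

Which partner gives electrons to the other? Partner A has given up 0.06 e of charge at the transition state. On the orbital side, the gap from the HOMO of partner A to the LUMO of partner B at B3LYP-D3(BJ)/def2-SVP, 6.6 eV, is larger than the gap from the HOMO of partner B to the LUMO of partner A at B3LYP-D3(BJ)/def2-SVP, 5.6 eV.

Now the energies. Unless something else is named, an energy here is a free energy (harmonic, 1 M) at ωB97X-D/def2-SVP on geometries from B3LYP-D3(BJ)/def2-SVP in the gas phase and a barrier is counted from the separated molecules.

What does it cost, in electronic energy, to bend each partner into shape? The electronic distortion energy of partner A at B3LYP-D3(BJ)/def2-SVP in the gas phase, 23.8 kcal/mol, is larger than that of partner B, 8.4 kcal/mol. How strongly do the bent partners then hold each other? They meet with an electronic interaction energy of -20.4 kcal/mol between the two distorted partners at the transition state at B3LYP-D3(BJ)/def2-SVP in the gas phase.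

Back to the opening question. The calculation finds a barrier that comes to 29.5 kcal/mol above the separated molecules, in free energy (harmonic, 1 M) at ωB97X-D/def2-SVP//B3LYP-D3(BJ)/def2-SVP in the gas phase.

Where does the step end? It ends with a reaction energy of -40.4 kcal/mol between the separate, relaxed molecules of the two sides, in free energy (harmonic, 1 M) at ωB97X-D/def2-SVP//B3LYP-D3(BJ)/def2-SVP in the gas phase.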